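Question: for the addition shown as `Cl[C:1]#[N+:4][O-:9].CCO[C:7]1=[CH:5]C(=O)CCC1>>CCO[C@@:7]12CCCC(=O)[C@@H:5]1[O:9][N:4]=[C:1]2Cl`, how high is the barrier, what are the lengths of the two forming bonds at the saddle point, and where along the path does the saddle point lie?

The forecaster thought at once of a cycloaddition in which a three-atom unit adds across a carbon-carbon double bond. The drawn structures give the frame for that thought. To fix the names, partner A is `[O-:9][N+:4]#[C:1]Cl`, which bears C1, N4 and O9, and partner B is `CCO[C:7]1=[CH:5]C(=O)CCC1`, which bears C5 and C7. In the product C1 is joined to C7 and O9 to C5, so a five-membered ring of carbon, nitrogen and oxygen is closed onto the six-membered carbon ring. C7 carries the ethoxy group, and C5 stands next to the ketone carbon. C1 carries the chlorine atom.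

From there the forecaster reasoned about polarity. It thought that the ethoxy group pushes electron density through C7 toward C5 and on into the ketone, so that C5 should be the nucleophilic end of the double bond and C7 the electrophilic one. In the forecaster's view C1 was the electrophilic end of the three-atom unit and O9 its nucleophilic end. The forecaster concluded that the pairing asked about would join like with like and would therefore be mismatched. The forecaster argued that this mismatch should push the barrier up. It reasoned further that a carbon which becomes quaternary should add to the cost. Against this the forecaster judged the chlorine-bearing partner to be small and reactive, which should keep the barrier within bounds.

On the geometry, the forecaster reasoned that opposing polarities should leave neither new bond strongly in front, so that the saddle point would be fairly synchronous. It expected the carbon-carbon contact to be the shorter of the two, since it thought that the carbon end of such a unit would engage first. The forecaster judged that both distances would still be long against their product values, and it concluded that the saddle point should be called central.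

Now the calculation, beginning with the course of the reaction: the path runs in one stage. At the saddle point the reacting atoms form a ring of five atoms. The carbon-carbon contact comes first in the geometry, and the optimised structure has C1-C7 at 2.16 Å at the transition state. On this distance, the forecast of 2.25 Å for C1-C7 was 0.09 Å too long, which counts as a hit. The same bond ends as C1-C7 at 1.53 Å at the product end of the path. The second contact is the one between oxygen and carbon, found as O9-C5 at 2.32 Å at the transition state. The forecast of 2.35 Å for O9-C5 was 0.03 Å too long, which counts as a hit. For this bond the end value is O9-C5 at 1.45 Å at the product end of the path.

The next question is the energy, which needs a convention: barriers are counted from the complex of the two partners; unless something else is named they are given in electronic energy, in the gas phase, at ωB97M-V/def2-TZVP//B3LYP-D3(BJ)/def2-SVP. Computed in this way, the step has a barrier of 20.0 kcal/mol in electronic energy above the complex of the two partners at ωB97M-V/def2-TZVP//B3LYP-D3(BJ)/def2-SVP in the gas phase. As to the height, the blind forecast of 20.0 kcal/mol for the barrier in electronic energy above the complex of the two partners at ωB97M-V/def2-TZVP//B3LYP-D3(BJ)/def2-SVP in the gas phase was exactly right, which counts as a hit. The other end of the path is fixed by a reaction energy in electronic energy between the minima at the two ends of the path at ωB97M-V/def2-TZVP//B3LYP-D3(BJ)/def2-SVP in the gas phase that comes to -39.8 kcal/mol.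

What remains is the place of the saddle point on the way from partners to product, and that is read from bond orders. A word on terms: by bond order is meant the Wiberg bond order in the IAO basis, by charge the IAO charge, at B3LYP-D3(BJ)/def2-SVP. For the carbon-carbon bond, C1-C7 has made 34% of its change in bond order at the transition state. For the oxygen-carbon bond, O9-C5 has made 24% of its change in bond order. The bonds inside the two partners can be asked about too, and the saddle point shows C1-N4 with a bond order of 1.99, C7-C5 with a bond order of 1.40 and O9-N4 with a bond order of 1.40. Over the two new bonds, on average the two forming bonds stand at 29% of their change in bond order. Concerning the position along the path, the blind forecast that the transition state would be central does not hold: the saddle point is early.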